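On seeing `C[C@H:9]1[CH2:6][C:1](=O)[NH:5]1`, a four-membered ring holding an amide group, the forecaster thought of a cycloreversion into two unsaturated fragments. The products as drawn are the imine `[H]/[N:5]=[CH:9]\C` and the ketene `[CH2:6]=[C:1]=O`. Two ring bonds are at stake: C9-C6 breaks, and N5-C1 breaks. The ring nitrogen N5 stays on C9, which carries the methyl group, while C1 keeps its oxygen and its neighbour C6.

The forecaster reasoned that two sigma bonds would be traded for two pi bonds. It reasoned that giving up the amide conjugation and cleaving a strong carbon-carbon bond should make the step demanding, so the barrier was expected to be large. On the geometry, the forecaster argued from the reverse reaction. It pictured the cycloaddition as starting with attack of the nitrogen lone pair on the ketene carbonyl carbon and finishing with closure of the carbon-carbon bond. The forecaster inferred that the cycloreversion should stretch C9-C6 strongly while N5-C1 would remain comparatively intact at the saddle point. The methyl group on C9 was expected to support positive character on that carbon, and the carbonyl oxygen was expected to take up the complementary negative character on the C1-C6 fragment. The forecaster assumed that the nitrogen lone pair, conjugated with the carbonyl group, would keep N5-C1 short. With one bond largely gone and the other only lengthened, the forecaster judged that the transition state should be central.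

The calculation starts from a ring with C9-C6 measuring 1.56 Å at the reactant end of the path and N5-C1 measuring 1.37 Å. In the optimised saddle point the reacting atoms form a ring of four atoms, and the carbon-carbon contact appears as C9-C6 measuring 2.48 Å at the transition state. For this distance, the forecast of 2.25 Å for C9-C6 was 0.23 Å too short. The amide bond is found as N5-C1 measuring 1.61 Å; the forecast of 1.75 Å for N5-C1 was 0.14 Å too long, which counts as a hit.

How far each bond has come is a matter of bond orders, and by bond order is meant the Wiberg bond order in the IAO basis, by charge the IAO charge. The saddle point has a C9-C6 bond order of 0.30 at the transition state and an N5-C1 bond order of 0.69. Expressed as progress, C9-C6 stands at 69% of its change in bond order, and N5-C1 stands at 42% of its change in bond order. The two bonds that remain in the fragments show a C6-C1 bond order of 1.37 and a C9-N5 bond order of 1.30. On average the two breaking bonds stand at 56% of their change in bond order. As to where the saddle point lies along the change, the blind forecast that the transition state would be central holds: this is a central transition state.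

The energies remain, and a convention is needed for them: unless something else is named, an energy here is an electronic energy at B3LYP-D3(BJ)/def2-SVP in the gas phase, and a barrier is counted from the minimum at the reactant end of the path. The two ends of the path are separated by a reaction energy of 33.5 kcal/mol in electronic energy between the minima at the two ends of the path at B3LYP-D3(BJ)/def2-SVP in the gas phase. With the geometries kept, two further functionals were applied to the climb. One yields a barrier in electronic energy above the minimum at the reactant end of the path at M06-2X/def2-TZVP//B3LYP-D3(BJ)/def2-SVP in the gas phase that comes to 64.9 kcal/mol. The other yields a barrier in electronic energy above the minimum at the reactant end of the path at ωB97M-V/def2-TZVP//B3LYP-D3(BJ)/def2-SVP in the gas phase that comes to 65.9 kcal/mol. The level of the geometry itself returns a barrier in electronic energy above the minimum at the reactant end of the path at B3LYP-D3(BJ)/def2-SVP in the gas phase that comes to 62.7 kcal/mol. The blind forecast of 50.0 kcal/mol for the barrier in electronic energy above the minimum at the reactant end of the path at B3LYP-D3(BJ)/def2-SVP in the gas phase was 12.7 kcal/mol too low.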